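`CC(C)(c1ccoc1)[C:7]#[CH:8].C[S:3][OH:2]>>CC(C)(c1ccoc1)/[CH:7]=[CH:8]/[S@@:3](C)=[O:2]`

`CC(C)(c1cccc(Cl)c1)[C:7]#[CH:8].C[S:3][OH:2]>>CC(C)(c1cccc(Cl)c1)/[CH:7]=[CH:8]/[S@:3](C)=[O:2]`

Taken from left to right as drawn, each of the two reactions is a syn addition of a sulfenic acid to an alkyne over five centres, giving the vinyl sulfoxide.

Both reactions use the same sulfenic acid and the same kind of alkyne end. In the acid, S3 carries a methyl group and O2, and O2 carries H2. In the alkyne, C7 and C8 share a triple bond, C8 is the terminal carbon with its own hydrogen, and C7 is the inner carbon. The left-hand side of each scheme has two separate molecules, and the right-hand side has one, the vinyl sulfoxide. A chemist reading these schemes can do the bond count once for both members. Two bonds are new on the right-hand side: C7-H2, which puts H2 on the inner carbon, and C8-S3, which joins sulfur to the terminal carbon. One bond is gone: O2-H2. C7-C8 is a triple bond on the left-hand side and a double bond on the right-hand side, and the sulfur-oxygen link is drawn as a double bond in the product. The one group that is changed is the ring on the carbon attached to C7, the carbon that also bears two methyl groups. In the 3-furyl member the ring has five atoms, one of them oxygen. In the 3-chlorophenyl member it has six carbons and bears a chlorine. On both sides of each scheme, that one carbon stands between the ring and C7, so the ring sits further off from the atoms whose bonds change.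

A difference of 1.0 kcal/mol or less is too close to call; above that, the lower reaction energy is the more negative or less positive one; neither the kind of energy nor the medium changes: each number is an electronic reaction energy in the gas phase; either member's reaction energy is a difference between the separate, relaxed molecules of the two sides: right-hand side less left-hand side; the structures of reactants and products were optimised once, at B3LYP-D3(BJ)/def2-SVP, and both levels use them.

At B3LYP-D3(BJ)/def2-SVP, -27.4 kcal/mol is computed as the reaction energy of the 3-furyl member, -26.5 kcal/mol as that of the 3-chlorophenyl member; with a difference of 0.9 kcal/mol no lower member is named.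

For the reaction energy at B3LYP-D3(BJ)/def2-TZVP the calculation returns -33.8 kcal/mol for the 3-furyl member and -32.7 kcal/mol for the 3-chlorophenyl member: a difference of 1.1 kcal/mol, and the 3-furyl member lies lower.

On paper, the 3-chlorophenyl member's reaction forwards and the 3-furyl member's backwards add up to an exchange, whose energy is the 3-chlorophenyl member's reaction energy less the 3-furyl member's.

From B3LYP-D3(BJ)/def2-SVP to B3LYP-D3(BJ)/def2-TZVP, -6.4 kcal/mol is the shift of the 3-furyl member's reaction energy and -6.2 kcal/mol that of the 3-chlorophenyl member's; the difference between the two changes by 0.2 kcal/mol, from +0.9 kcal/mol to +1.1 kcal/mol.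

The count for this class covers 279 pairs built from 200 reactions: the median shift of a reaction energy is 5.9 kcal/mol in size, the median change of a difference 0.5 kcal/mol; eight in ten differences change by 1.2 kcal/mol or less; for the 191 pairs that can be ranked at B3LYP-D3(BJ)/def2-SVP, the ranking at B3LYP-D3(BJ)/def2-TZVP is the same in 155, reversed in none and too close to call in 36; the pairs counted for the class include this pair.

If a pair is a new one of this class, take the difference as it stands at B3LYP-D3(BJ)/def2-SVP and use that value at B3LYP-D3(BJ)/def2-TZVP: eight pairs out of ten stay within 1.2 kcal/mol; the ranking is kept in 155 of 191 ranked pairs; for a single reaction energy the median shift is 5.9 kcal/mol: at least twice a difference's 0.5 kcal/mol; the 1.2 kcal/mol reflects how the differences scatter, not how accurate either level is.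

This pair: a change of 0.2 kcal/mol in the difference, within the 1.2 kcal/mol that covers eight pairs in ten; and a ranking is possible at B3LYP-D3(BJ)/def2-TZVP (the 3-furyl member lower) but not at B3LYP-D3(BJ)/def2-SVP.

How often such an estimate holds was counted on some computed cases of the class; for further cases it may hold less often.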